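`C[N+:6](CO)([O-:2])[CH3:7]`

C7-O2 forms and C7-N6 breaks in the same step, in the reaction `C[N+:6](CO)([O-:2])[CH3:7]>>C[N:6](CO)[O:2][CH3:7]`. The steps classed with this one are steps that start from one molecule, taken from a public data set and computed anew; they share one pattern of bonds with it: a carbon-oxygen bond forms and a carbon-nitrogen bond breaks. Of a structure only the changing bonds, and which of them have an atom in common, decide on membership; 10 non-hydrogen atoms is the largest member's size.

The two changing bonds have C7 as their common atom. The reactant, `C[N+:6]([CH3:7])([O-:2])CO`, is a tertiary amine oxide, a single molecule with six non-hydrogen atoms. Its nitrogen, N6, carries four substituents: the oxygen O2, the methyl carbon C7, a second methyl group and a hydroxymethyl group. As drawn, N6 bears a formal positive charge and O2 a formal negative charge. O2 has N6 as its one bonded neighbour, with no hydrogen on it. C7 carries three hydrogens, and N6 is its one neighbour among the non-hydrogen atoms. The partners of C7 in the two changing bonds, N6 and O2, are themselves directly bonded. The hydroxymethyl group holds a further oxygen, which bears a hydrogen and stands one carbon away from N6. The product, `[CH3:7][O:2][N:6](C)CO`, is an uncharged isomer of the reactant and a hydroxylamine derivative. What is new in it is the bond between O2 and the methyl carbon C7: O2 now bears N6 and C7, and N6 now bears three substituents and no formal charge.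

In this class one molecule passes through the saddle point; level, geometries and harmonic frequencies: B3LYP-D3(BJ)/def2-SVP; an ideal gas, 298.15 K, 1 atm; barriers count from the minimum at the reactant end of the path. The Gibbs free energy of activation is the electronic barrier plus the changes in zero-point energy and thermal enthalpy, plus the entropy term, which is minus the temperature times the change in entropy. This step's barrier goes from 62.4 kcal/mol in electronic energy to 59.9 kcal/mol in free energy: by -2.5 kcal/mol. By itself the entropy term is -0.8 kcal/mol: on one molecule's way to the saddle point, translation and nearly all rotation stay as they were. 137 steps counted for the class: a median correction of -2.3 kcal/mol, four in five between -3.4 kcal/mol and -0.6 kcal/mol; this step's correction lies inside that range. Taking 2.3 kcal/mol off the electronic barrier of each of these steps gave the one in free energy to within 1.7 kcal/mol in at least four cases in five: the margin to keep. Applied here the rule yields 60.1 kcal/mol, the calculation 59.9 kcal/mol; that leaves 0.2 kcal/mol, which is inside the margin.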